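Which bonds change when this molecule reacts, and how far is the barrier of the step corrected?

In `CO[C:5]1=[N:6][C@@H:1](C)[CH2:7]1>>CO[C:5](/[N:6]=[CH:1]/C)=[CH2:7]`, a methoxy group sits on C5, the ring carbon doubly bonded to N6, and a methyl group and one hydrogen sit on C1, the stereocentre on the other side of N6. C7 is a methylene carbon bonded to C1 and to C5. C5 carries no hydrogen, and N6 carries no substituent: its two neighbours are C5 and C1.

The step drawn here, read from left to right, is a four-electron ring opening of a 1-azetine.

The reactant has one ring of four atoms, C5, N6, C1 and C7, and it carries no formal charge. Take the bonds of that ring one at a time, and you will see that each of the four changes. C7-C1 breaks, and the ring is open. C5-N6 drops to a single bond. No new bond forms between atoms that were apart, and nothing joins or leaves the molecule, so reactant and product are isomers.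

The product, `[CH2:7]=[C:5](/[N:6]=[CH:1]/C)OC`, is an open chain with two new double bonds, and the chain runs C7, C5, N6, C1, then the methyl carbon. C7-C5 rises to a double bond, and C7 is now a terminal methylene carbon. N6-C1 rises to a double bond, and C1 now bears the methyl group, its hydrogen and the double bond to N6. The product as drawn has no stereocentre. The methoxy group stays on C5, the methyl group stays on C1, and C7 keeps both of its hydrogens.

B3LYP-D3(BJ)/def2-SVP, gas phase, for energies, geometries and harmonic frequencies alike; in this class one molecule passes through the saddle point, and both barriers count from the reactant at its lowest located minimum.

The energy that vibrations keep at absolute zero, the zero-point energy, differs between starting point and saddle point: that difference is added.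

34.2 kcal/mol in electronic energy, 31.9 kcal/mol with zero-point energy: a correction of -2.3 kcal/mol.

Four in five of 329 counted reactions of the class show a correction from -2.1 kcal/mol to -1.5 kcal/mol, median -1.8 kcal/mol.

For a further reaction of the class: its electronic barrier less 1.8 kcal/mol, margin 0.3 kcal/mol: enough in at least four of five counted reactions.

For this reaction the median correction gives 32.4 kcal/mol, the computed barrier 31.9 kcal/mol: a gap of 0.5 kcal/mol, outside the margin.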